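`C/[N+:6]([CH2-:3])=[CH:9]/[C:8](C)=O.C[Se][CH:4]=[CH2:2]`

Two bonds have to be made, C9-C2 and C3-C4, and C2-C4 and N6-C9 each drop to a single bond. Nothing has to break outright: every atom of the two partners is still there in the ring that results.

The partners are `C/[N+:6]([CH2-:3])=[CH:9]/[C:8](C)=O` and `C[Se][CH:4]=[CH2:2]`. In `[CH2-:3]/[N+:6](C)=[CH:9]\[C:8](C)=O`, N6 carries the positive formal charge and a methyl group, and C3 is a methylene end with the negative formal charge. C9 is the other carbon on N6, and it is bonded to C8, the carbonyl carbon of an acetyl group. In `[CH2:2]=[CH:4][Se]C`, C4 carries the methylselanyl group and C2 is the terminal methylene carbon.

The step drawn here, read from left to right, is a 1,3-dipolar cycloaddition of an azomethine ylide to an alkene.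

The labels say which end goes to which: C3 meets C4, and C9 meets C2. The product `C[Se][C@H:4]1[CH2:2][C@H:9]([C:8](C)=O)[N:6](C)[CH2:3]1` is a five-membered ring with one nitrogen in it. Around that ring the atoms run C4, C3, N6, C9, C2. The methylselanyl group stays on C4, the acetyl group stays on C9 and the methyl group stays on N6, while C3 and C2 are the ring methylene carbons. C4 and C9 are the two stereocentres drawn in the product.

How many stages does the path from the two partners to this ring have? The path has a single stage.

Where on that path does the transition state lie? To follow the path in numbers, two conventions are needed. What follows is electronic energy at B3LYP-D3(BJ)/def2-SVP in the gas phase wherever nothing else is named, with each barrier counted from the complex of the two partners. By bond order is meant the Wiberg bond order in the IAO basis, by charge the IAO charge. With these in hand, the transition state comes at 39% of the stretch of the path in which the bonds change, and judged by how far the bond changes have come, the transition state is early. The atoms to look at in this structure are the two pairs of carbons that are becoming bonded, C9 with C2 and C3 with C4: here the calculation places at 39% of the stretch of the path in which the bonds change the electronic energy at B3LYP-D3(BJ)/def2-SVP in the gas phase is 5.9 kcal/mol above the complex of the two partners, with C9-C2 at 2.42 Å (bond order 0.27), C3-C4 at 2.28 Å (0.34). The shape of this transition state is endo, with the C8 carbonyl group s-cis to the reacting N6-C9 double bond.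

How high is the climb to that structure? The calculation gives a barrier of 5.9 kcal/mol in electronic energy above the complex of the two partners at B3LYP-D3(BJ)/def2-SVP in the gas phase. Right beside it stands a barrier of 8.0 kcal/mol in electronic energy above the complex of the two partners at ωB97M-V/def2-TZVP//B3LYP-D3(BJ)/def2-SVP in the gas phase.

Do the two new bonds change together or one after the other? C9-C2 is half changed at 58% of the stretch of the path in which the bonds change, and C3-C4 is half changed at 50% of that stretch.

How do the same two pairs of carbons stand on the other side of the saddle point? The distances and bond orders of both pairs are again the things to look at, this time with the five ring atoms in view: the path brings at 96% of the stretch of the path in which the bonds change the electronic energy at B3LYP-D3(BJ)/def2-SVP in the gas phase is 28.7 kcal/mol below the complex of the two partners, with C9-C2 at 1.78 Å (bond order 0.85), C3-C4 at 1.61 Å (0.95).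

The point at 96% of that stretch is not the path's end: its energy stands 10.6 kcal/mol above the minimum at the product end of the path. The step has a -39.3 kcal/mol reaction energy in electronic energy between the minima at the two ends of the path at B3LYP-D3(BJ)/def2-SVP in the gas phase.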